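Question: which bonds change in the step `c1ccc(O[C:9]2=[CH:6]CCC[C@H:1]2[N:7]=[N+:2]=[N-:5])cc1>>c1ccc(O[C:9]2=[CH:1]CCC[C@@H:6]2[N:5]=[N+:2]=[N-:7])cc1`, and how large is its barrier?

Answer: on the left, C1 is a ring carbon bearing one hydrogen and the azide group, which is bound through N7 and runs on through N2, with its positive formal charge, to N5, with its negative one. Next to C1 stands C9, which carries the phenoxy group through its oxygen atom and has a double bond to C6. C6 bears one hydrogen, and three methylene groups link it back to C1, closing a six-membered ring of carbon atoms.

The step drawn here, read from left to right, is a [3,3]-sigmatropic shift of an allylic azide (Winstein rearrangement). The two sides of this step are mirror images of one molecule, which a drawing without stereo marks does not show: the step is degenerate.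

The atoms N5, N2, N7, C1, C9 and C6 form a chain of six in the reactant, and the two ends of that chain, N5 and C6, are the atoms of the new bond: N5-C6 forms. At the other position on the chain, N7-C1 breaks, which leaves C1 with no nitrogen on it. C1-C9 rises to a double bond, and C9-C6 drops to a single bond. On the right, the azide group stands on C6, bound through N5, with the negative formal charge on N7. C6 is now a ring carbon with one hydrogen and no double bond, and C1 is an alkene carbon bearing one hydrogen, double-bonded to C9.

The level is B3LYP-D3(BJ)/def2-SVP throughout, and the kind of energy is electronic; barriers are heights above the reactant at its lowest located minimum; the geometries are those optimised in the gas phase, and a solvent model enters by single-point energies on them. In the gas phase this step's barrier is 27.8 kcal/mol; in a conductor-like polarizable continuum model of acetonitrile it is 25.6 kcal/mol: the change of medium shifts the barrier by -2.2 kcal/mol. With 140 steps of this class counted, the shift of the barrier has -1.7 kcal/mol as its median and -2.6 kcal/mol to -0.7 kcal/mol as the span of eight in ten; this step, itself not counted, lies within that span; like most steps that carry a note of their own, this step was left out of the count. Should a further step of the class come up, the barrier in the gas phase less 1.7 kcal/mol serves as the estimate of the one in the conductor-like model of acetonitrile; the margin on that is 1.0 kcal/mol, the span's greatest distance from the median; such a margin leaves the continuum model's own error aside; at 1.0 kcal/mol the margin is over half of the median's 1.7 kcal/mol: the rule says which way the barrier shifts rather than how far. For the step at hand, 27.8 kcal/mol less 1.7 kcal/mol gives 26.1 kcal/mol; computed in the conductor-like model of acetonitrile, the barrier is 25.6 kcal/mol; the two lie 0.5 kcal/mol apart, inside the margin; the barrier in the gas phase, left as it is, lies 2.2 kcal/mol from the value computed in the conductor-like model of acetonitrile.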